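`Br[C:5]([CH:2]=[CH2:7])=[CH2:4].CO[C:6]1=[CH:1]CCC1=O`

The bonds to be made are C7-C1 and C4-C6, in the reaction `Br[C:5]([CH:2]=[CH2:7])=[CH2:4].CO[C:6]1=[CH:1]CCC1=O>>CO[C@:6]12C(=O)CC[C@H:1]1[CH2:7][CH:2]=[C:5](Br)[CH2:4]2`. In the same reaction C7-C2, C5-C4 and C1-C6 each drop to a single bond, and C2-C5 rises to a double bond. All atoms of both molecules stay in the product, so no group departs. The step drawn here, read from left to right, is a Diels-Alder reaction. In the diene `[CH2:7]=[CH:2][C:5](=[CH2:4])Br`, bromine stands on C5, one of the two inner carbons, while C4 and C7 are the two ends. In the dienophile `CO[C:6]1=[CH:1]CCC1=O`, the methoxy group stands on C6, next to the ketone carbonyl of a five-membered ring, and C1 carries a hydrogen. The product `CO[C@@:6]12[CH2:4][C:5](Br)=[CH:2][CH2:7][C@@H:1]1CCC2=O` holds a new six-membered ring of C1, C7, C2, C5, C4 and C6, fused to the five-membered ring through C1-C6, with the bromine on C5 and the methoxy group on C6. At the transition state the reacting atoms form a ring of six atoms, and its shape is exo.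

The saddle point and the minima on both sides were optimised at B3LYP-D3(BJ)/def2-SVP, and each further level is a single point on those geometries. How high is the barrier on these structures, and how much energy does the reaction release? What does each further level give for these two quantities? Here the level is B3LYP-D3(BJ)/def2-SVP in the gas phase, energies are told in electronic energy and a barrier is measured from the separated molecules, save where something else is named. The calculation finds a barrier that comes to 11.5 kcal/mol in electronic energy above the separated molecules at B3LYP-D3(BJ)/def2-SVP in the gas phase. For the whole step it arrives at a -39.1 kcal/mol reaction energy in electronic energy between the separate, relaxed molecules of the two sides at B3LYP-D3(BJ)/def2-SVP in the gas phase.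

The opening single point keeps the basis set of the geometry's level and takes another functional. This calculation yields a barrier that comes to 23.3 kcal/mol in electronic energy above the separated molecules at B3LYP/def2-SVP//B3LYP-D3(BJ)/def2-SVP in the gas phase. Beside it stands a -28.9 kcal/mol reaction energy in electronic energy between the separate, relaxed molecules of the two sides at B3LYP/def2-SVP//B3LYP-D3(BJ)/def2-SVP in the gas phase. Going from B3LYP-D3(BJ)/def2-SVP to B3LYP/def2-SVP//B3LYP-D3(BJ)/def2-SVP, in electronic energy in the gas phase, raises the barrier, counted from the separated molecules, by 11.8 kcal/mol.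

The next single point returns to the functional of the geometry's level and takes another basis set. Here the step has a barrier that comes to 11.6 kcal/mol in electronic energy above the separated molecules at B3LYP-D3(BJ)/6-31G(d)//B3LYP-D3(BJ)/def2-SVP in the gas phase. For the two sides there is a -39.2 kcal/mol reaction energy in electronic energy between the separate, relaxed molecules of the two sides at B3LYP-D3(BJ)/6-31G(d)//B3LYP-D3(BJ)/def2-SVP in the gas phase. Going from B3LYP-D3(BJ)/def2-SVP to B3LYP-D3(BJ)/6-31G(d)//B3LYP-D3(BJ)/def2-SVP, in electronic energy in the gas phase, moves the barrier, counted from the separated molecules, by 0.1 kcal/mol: the two values count as about the same.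

On that second basis set, a further functional comes in. This single point carries a barrier that comes to 15.6 kcal/mol in electronic energy above the separated molecules at M06-2X/6-31G(d)//B3LYP-D3(BJ)/def2-SVP in the gas phase. Next to it comes a -45.0 kcal/mol reaction energy in electronic energy between the separate, relaxed molecules of the two sides at M06-2X/6-31G(d)//B3LYP-D3(BJ)/def2-SVP in the gas phase. Going from B3LYP-D3(BJ)/def2-SVP to M06-2X/6-31G(d)//B3LYP-D3(BJ)/def2-SVP, in electronic energy in the gas phase, raises the barrier, counted from the separated molecules, by 4.1 kcal/mol.

The final pair of single points uses one further functional with two basis sets, opening with the basis set of the geometry's level. The computed step has a barrier that comes to 10.1 kcal/mol in electronic energy above the separated molecules at PBE0-D3(BJ)/def2-SVP//B3LYP-D3(BJ)/def2-SVP in the gas phase. Its two sides are separated by a -48.3 kcal/mol reaction energy in electronic energy between the separate, relaxed molecules of the two sides at PBE0-D3(BJ)/def2-SVP//B3LYP-D3(BJ)/def2-SVP in the gas phase. Going from B3LYP-D3(BJ)/def2-SVP to PBE0-D3(BJ)/def2-SVP//B3LYP-D3(BJ)/def2-SVP, in electronic energy in the gas phase, lowers the barrier, counted from the separated molecules, by 1.4 kcal/mol. The other basis set of the pair closes the series. With it the step has a barrier that comes to 14.4 kcal/mol in electronic energy above the separated molecules at PBE0-D3(BJ)/def2-TZVP//B3LYP-D3(BJ)/def2-SVP in the gas phase. Its two sides now stand at a -41.0 kcal/mol reaction energy in electronic energy between the separate, relaxed molecules of the two sides at PBE0-D3(BJ)/def2-TZVP//B3LYP-D3(BJ)/def2-SVP in the gas phase. Going from B3LYP-D3(BJ)/def2-SVP to PBE0-D3(BJ)/def2-TZVP//B3LYP-D3(BJ)/def2-SVP, in electronic energy in the gas phase, raises the barrier, counted from the separated molecules, by 2.9 kcal/mol.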